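The forecaster pictured the hydroxyl hydrogen being handed over to the alkene inside one closed loop of reacting atoms, and it reasoned that the small ring's own carbon-carbon bond would do the work that a double bond does in an ordinary transfer of this kind. Let us draw what it was looking at. On the left of the board we have the reactants, `NC1(N)[CH2:4][CH:9]1[OH:1]` and `[CH2:6]=[CH2:8]`; on the right the one product, `NC(N)([CH2:4][CH2:8][CH3:6])[CH:9]=[O:1]`.

Reading the drawings side by side, we can tick off the bonds. O1-H1 breaks and C6-H1 forms. C4-C8 forms, and the ring bond C4-C9 breaks. C9-O1 rises to a double bond, and C8-C6 drops to a single bond. The reacting atoms O1, H1, C6, C8, C4 and C9 make a ring of six at the saddle point. The carbon that carries the two amino groups stands outside that ring of six, bonded to both C4 and C9 in the reactant.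

Now the forecaster's reasoning toward a height. The forecaster argued that the plain alkene, with no polarising group on it, should keep the barrier high. It thought that the two amino groups would help only weakly. The forecaster held that steps of this sort on such a ring should demand more energy than the ordinary version of the transfer, and that is where its guess for the barrier came from.

Next, the look of the transition state. The forecaster expected the product to lie well below the reactants, since opening the small ring and making the carbonyl group should both pay. The forecaster reasoned that this should keep the transition state from being late, while it thought that having to stretch a sigma bond would pull the transition state toward the middle. Its guess was central. For the geometry, it expected the forming carbon-carbon bond to be still long, and it expected the oxygen-hydrogen bond to be stretched only moderately.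

Let us put the calculated picture beside all that, geometry before energy. At the saddle point the calculation gives lengths of 1.28 Å for C6-H1 and 2.40 Å for C4-C8 and 1.32 Å for O1-H1 and 1.87 Å for C4-C9 at the transition state. A word on what we mean by the next set of numbers: charges are IAO charges and bond orders are Wiberg bond orders in the IAO basis, at B3LYP-D3(BJ)/def2-SVP on the data set's geometries. For the two bonds that form, the bond order of C4-C8 at the transition state, 0.35, is smaller than that of C6-H1, 0.52. For the two bonds that break, the bond order of C4-C9 at the transition state, 0.53, is larger than that of O1-H1, 0.36. The two bonds that only change their order show, in the calculation, a C9-O1 bond order of 1.36 at the transition state and a C8-C6 bond order of 1.39. On how far each of the hydrogen's two bonds has come: C6-H1 has made 54% of its change in bond order, and O1-H1 has made 59% of its change in bond order. For the two carbon-carbon bonds: C4-C8 has made 35% of its change in bond order, and C4-C9 has made 44% of its change in bond order. Over the whole set, the four forming and breaking bonds have made 48% of their change in bond order on average.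

Now we need energies, and we fix the convention once: unless something else is named, an energy here is an electronic energy at B3LYP-D3/TZVP in the gas phase, and a barrier is counted from the separate reactants, each as the data set optimised it on its own. The energies are the RGD1 data set's own, at B3LYP-D3/TZVP; the set assigned the saddle point to this reaction with a trained classifier and reports no path followed from it at a DFT level; bond orders and charges are ours, at B3LYP-D3(BJ)/def2-SVP on the data set's geometries. For the climb the calculation gives a barrier of 40.4 kcal/mol in electronic energy at B3LYP-D3/TZVP in the gas phase (above the separate reactants, each as the data set optimised it on its own). Between the two sides of the board it gives a reaction energy of -42.1 kcal/mol in electronic energy at B3LYP-D3/TZVP in the gas phase (between the molecules of the two sides, each as the data set optimised it on its own). For the way back it gives a reverse barrier of 82.5 kcal/mol in electronic energy at B3LYP-D3/TZVP in the gas phase (above the product as the data set optimised it on its own).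

That leaves us to go through the guesses one at a time. On the height: the blind forecast of 38.0 kcal/mol for the barrier in electronic energy at B3LYP-D3/TZVP in the gas phase (above the separate reactants, each as the data set optimised it on its own) came out 2.4 kcal/mol too low. On the place of the saddle point between the two sides: the blind forecast that the transition state would be central holds: the transition state is central. On the new carbon-carbon bond: the blind forecast of 2.25 Å for C4-C8 at the transition state came out 0.15 Å too short, which counts as a hit. On the bond that the hydrogen gives up: the forecast of 1.25 Å for O1-H1 came out 0.07 Å too short, which counts as a hit.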